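What could the forecaster see? It had the drawn structures, the bonds that change and what was asked, and it could see no number of the calculation. The reaction as drawn is `COC(=O)[C:5](S(C)(=O)=O)=[N+:7]=[N-:8].c1coc(C[C:1]#[CH:9])n1>>COC(=O)[C@@:5]1(S(C)(=O)=O)[N:7]=[N:8][CH:9]=[C:1]1Cc1ncco1`.

As drawn, from left to right, this step is a 1,3-dipolar cycloaddition of a diazo compound to an alkyne.

Which atoms take part? Partner A is `COC(=O)[C:5](=[N+:7]=[N-:8])S(C)(=O)=O`, which bears C5, N7 and N8, and partner B is `[CH:9]#[C:1]Cc1ncco1`, which bears C1 and C9. C5 bears the ester group and the methylsulfonyl group and is bonded to N7, which is bonded to N8. C1 bears the oxazolylmethyl group, and C9 is the terminal alkyne carbon. Two bonds form, C5-C1 and N8-C9, so a ring of five atoms closes: C5, N7, N8, C9 and C1. C5-N7 drops to a single bond, and C1-C9 is drawn double in the product.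

What would someone expect from these structures alone? The forecaster reasoned that the ester and methylsulfonyl groups would lower the frontier orbitals of the diazo unit. It thought the alkyne would be a plain, unactivated partner. The forecaster reasoned that this mismatch would cost energy, and that joining two molecules would add an entropy price. The forecaster judged the free-energy barrier from these two costs.

The forecaster also reasoned that two pi bonds would become two sigma bonds and that much energy would be released. So the forecaster expected an early transition state with both forming bonds long. The forecaster expected C5-C1 to be the longer of the two and N8-C9 the shorter.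

How high is the climb? Unless something else is named, an energy here is a free energy (harmonic, 1 atm) at ωB97M-V/def2-TZVP on geometries from B3LYP-D3(BJ)/def2-SVP in the gas phase, and a barrier is counted from the separated molecules. The saddle point has a single imaginary frequency of 469i cm-1. In electronic energy the step has a 13.9 kcal/mol barrier in electronic energy above the separated molecules at B3LYP-D3(BJ)/def2-SVP in the gas phase. The calculation's figure for the free energy is a 38.0 kcal/mol barrier in free energy (harmonic, 1 atm) above the separated molecules at ωB97M-V/def2-TZVP//B3LYP-D3(BJ)/def2-SVP in the gas phase. The blind forecast of 25.0 kcal/mol for the barrier in free energy (harmonic, 1 atm) above the separated molecules at ωB97M-V/def2-TZVP//B3LYP-D3(BJ)/def2-SVP in the gas phase was 13.0 kcal/mol too low. The other end of the step stands at a -32.3 kcal/mol reaction energy in free energy (harmonic, 1 atm) between the separate, relaxed molecules of the two sides at ωB97M-V/def2-TZVP//B3LYP-D3(BJ)/def2-SVP in the gas phase.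

What do the two molecules pay to reach the saddle point? The electronic distortion energy of partner A at B3LYP-D3(BJ)/def2-SVP in the gas phase, 27.8 kcal/mol, is larger than that of partner B, 11.8 kcal/mol. Set beside these costs stands an electronic interaction energy of -25.6 kcal/mol between the two distorted partners at the transition state at B3LYP-D3(BJ)/def2-SVP in the gas phase.

Now the two new bonds. The optimised structure has C5-C1 measuring 2.31 Å at the transition state. The forecast of 2.50 Å for C5-C1 was 0.19 Å too long. The second new bond shows N8-C9 measuring 2.14 Å. The forecast of 2.20 Å for N8-C9 was 0.06 Å too long, which counts as a hit. For scale, the ring of the product has C5-C1 measuring 1.49 Å at the product end of the path and N8-C9 measuring 1.42 Å.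

Where on the way to the product does the saddle point stand? The bond orders are of Wiberg's kind, in the IAO basis and the charges are IAO charges, at B3LYP-D3(BJ)/def2-SVP. The computed structure has C5-C1 with a bond order of 0.28 at the transition state and N8-C9 with a bond order of 0.34. Beside them stand C5-N7 with a bond order of 1.22, C1-C9 with a bond order of 2.51 and N7-N8 with a bond order of 2.29. C5-C1 has covered 27% of the way to its product bond order, and N8-C9 has covered 30% of the way to its product bond order. The two forming bonds have made 28% of their change in bond order on average. The blind forecast that the transition state would be early holds: the transition state is early.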